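Bonds to make and break in `C[c:5]1o[c:6](C)[cH:8][cH:2]1.C/[N:3]=[CH:4]/C1CC1>>C[C@:5]12O[C@:6](C)([CH:8]=[CH:2]1)[N:3](C)[C@H:4]2C1CC1`: C5-C4 and C6-N3 form. Drawn with its alternating double bonds, the five-membered ring of the first reactant changes as well: C5-C2 drops to a single bond, C8-C6 drops to a single bond, and C2-C8 rises to a double bond. C4-N3 drops to a single bond. The step drawn here, read from left to right, is a hetero-Diels-Alder reaction of a diene with a heterodienophile.

Reading the partners: in the diene `C[c:5]1[cH:2][cH:8][c:6](C)o1`, C5 and C6 each carry a methyl group and are joined through the ring oxygen, while C2 and C8 complete the five-membered ring. In the heterodienophile `C/[N:3]=[CH:4]/C1CC1`, N3 carries a methyl group and C4 a cyclopropyl group. C5 bonds to C4 and C6 bonds to N3, so a new six-membered ring runs C5, C4, N3, C6, C8, C2 in the product `C[N:3]1[C@@H:4](C2CC2)[C@:5]2(C)[CH:2]=[CH:8][C@@:6]1(C)O2`, and the ring oxygen stays as a bridge between C5 and C6.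

Geometry: the saddle point and the minima on both sides were optimised at B3LYP-D3(BJ)/def2-SVP in gas phase. At that saddle point the reacting atoms form a ring of six atoms, and with cyclopropyl as the reference group it is exo. Every other level in these notes is a single point on those structures.

Open questions for later me: how high is the barrier at the geometry's own level, how far does each other level shift it, and what is the reaction energy at each?

One convention for these notes: what follows is electronic energy at B3LYP-D3(BJ)/def2-SVP in the gas phase, with each barrier counted from the separated molecules, wherever nothing else is named.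

Shifts come ahead of the barriers. Start with the two levels that change only the basis set. Set against B3LYP-D3(BJ)/def2-SVP, B3LYP-D3(BJ)/6-31G(d)//B3LYP-D3(BJ)/def2-SVP moves the barrier, counted from the separated molecules, by 0.5 kcal/mol: the two values count as about the same; both barriers are in electronic energy in the gas phase. Set against B3LYP-D3(BJ)/def2-SVP, B3LYP-D3(BJ)/def2-TZVP//B3LYP-D3(BJ)/def2-SVP raises the barrier, counted from the separated molecules, by 5.2 kcal/mol; both barriers are in electronic energy in the gas phase.

The two remaining levels use other functionals. Set against B3LYP-D3(BJ)/def2-SVP, M06-2X/def2-TZVP//B3LYP-D3(BJ)/def2-SVP raises the barrier, counted from the separated molecules, by 3.5 kcal/mol; both barriers are in electronic energy in the gas phase. Set against B3LYP-D3(BJ)/def2-SVP, ωB97X-D/def2-TZVP//B3LYP-D3(BJ)/def2-SVP raises the barrier, counted from the separated molecules, by 5.4 kcal/mol; both barriers are in electronic energy in the gas phase.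

Same order for the barriers themselves, with the geometry's own level at the head. Keeping the structures of the saddle point and of the minima on both sides as B3LYP-D3(BJ)/def2-SVP gave them, the barrier in electronic energy above the separated molecules in the gas phase is 25.8 kcal/mol at B3LYP-D3(BJ)/def2-SVP, 26.3 kcal/mol at B3LYP-D3(BJ)/6-31G(d), 31.0 kcal/mol at B3LYP-D3(BJ)/def2-TZVP, 29.3 kcal/mol at M06-2X/def2-TZVP and 31.2 kcal/mol at ωB97X-D/def2-TZVP.

Now the reaction energies, again with the geometry's own level at the head. For the step from the two reactants to the bridged product, that level gives a reaction energy of 0.1 kcal/mol in electronic energy between the separate, relaxed molecules of the two sides at B3LYP-D3(BJ)/def2-SVP in the gas phase. The two levels with another basis set give a reaction energy of 0.7 kcal/mol in electronic energy between the separate, relaxed molecules of the two sides at B3LYP-D3(BJ)/6-31G(d)//B3LYP-D3(BJ)/def2-SVP in the gas phase and a reaction energy of 7.1 kcal/mol in electronic energy between the separate, relaxed molecules of the two sides at B3LYP-D3(BJ)/def2-TZVP//B3LYP-D3(BJ)/def2-SVP in the gas phase. The two levels with other functionals give a reaction energy of -0.3 kcal/mol in electronic energy between the separate, relaxed molecules of the two sides at M06-2X/def2-TZVP//B3LYP-D3(BJ)/def2-SVP in the gas phase and a reaction energy of -0.3 kcal/mol in electronic energy between the separate, relaxed molecules of the two sides at ωB97X-D/def2-TZVP//B3LYP-D3(BJ)/def2-SVP in the gas phase.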